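`CC[C:4]#[N+:1][N-:7]c1ccccc1.C[C:6]#[CH:5]>>CC[c:4]1[n:1][n:7](-c2ccccc2)[cH:5][c:6]1C`

`CC[C:4]#[N+:1][N-:7]c1ccccc1.CS[C:6]#[CH:5]>>CC[c:4]1[n:1][n:7](-c2ccccc2)[cH:5][c:6]1SC`

The two reactions shown share their class: either one, taken from left to right as drawn, is a 1,3-dipolar cycloaddition of a nitrile imine to an alkyne.

The methyl member and the methylthio member start from one and the same nitrile imine, `CC[C:4]#[N+:1][N-:7]c1ccccc1`. Reading along it from the left: an ethyl group on C4, a triple bond from C4 to N1, then N7 with the phenyl ring on it. N1 carries the formal plus charge and N7 the formal minus. The partner on the left-hand side is a terminal alkyne, with a triple bond between C5 and C6 and a hydrogen on C5. In the methyl member that alkyne is `[CH:5]#[C:6]C`, in the methylthio member `[CH:5]#[C:6]SC`. The right-hand side of each reaction is a single molecule, a pyrazole, with a five-membered ring. Walking round that ring gives C4, N1, N7, C5, C6. Two bonds are new on that side, in both members: C4-C6 and N7-C5. Atoms bonded on the left stay bonded on the right, yet both triple bonds are gone: C4-N1 and C6-C5 are ring bonds there, and the two formal charges are gone as well. The one thing changed between the members is the group on C6: a methyl group in the methyl member, and a methylthio group, attached through sulfur, in the methylthio member. On both sides that group sits directly on C6, one of the atoms whose bonds change: on the left on an alkyne carbon, on the right on the ring carbon bonded to C4 and C5.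

One definition serves both members: right-hand side less left-hand side, taken between the separate, relaxed molecules of the two sides; neither the kind of energy nor the level changes: each number is an electronic reaction energy at B3LYP-D3(BJ)/def2-SVP; lower means further towards the negative; at 1.0 kcal/mol or less apart, two reaction energies are too close to call; the four numbers rest on the structures optimised in the gas phase.

In the gas phase the methyl member shows a reaction energy of -104.6 kcal/mol, the methylthio member one of -107.1 kcal/mol: the methylthio member is lower in reaction energy by 2.5 kcal/mol.

For the reaction energy in a conductor-like polarizable continuum model of toluene the calculation returns -102.7 kcal/mol for the methyl member and -105.3 kcal/mol for the methylthio member; the methylthio member's reaction energy is the lower of the two, by 2.6 kcal/mol.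

The difference, the methylthio member's reaction energy less the methyl member's, is itself a reaction energy: that of a formal exchange, the methylthio member's reaction run forwards and the methyl member's run backwards.

The shifts from the gas phase to the conductor-like model of toluene are +1.9 kcal/mol (the methyl member) and +1.8 kcal/mol (the methylthio member); the difference between the two changes by 0.1 kcal/mol, from -2.5 kcal/mol to -2.6 kcal/mol.

In this class, where 114 pairs of 136 reactions are counted, one reaction energy shifts by 0.8 kcal/mol and a pair's difference by 0.3 kcal/mol (median sizes); in eight pairs out of ten the difference changes by 0.7 kcal/mol at most; 87 pairs can be ranked in the gas phase, and in the conductor-like model of toluene the ranking is unchanged in 83, reversed in none and lost, as too close, in 4; this pair is part of that count.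

On a further pair from this class, take the difference as it stands in the gas phase and use that value in the conductor-like model of toluene: eight pairs out of ten stay within 0.7 kcal/mol; the lower member stays the lower in 83 of 87 pairs that can be ranked; the 0.3 kcal/mol of a difference compares with 0.8 kcal/mol for a reaction energy on its own: at least double; agreement between the two settings is counted; the accuracy of the continuum model is a separate matter.

This pair: a change of 0.1 kcal/mol in the difference, within the 0.7 kcal/mol that covers eight pairs in ten; the methylthio member stays the lower member, in the gas phase and in the conductor-like model of toluene.

How often such an estimate holds was counted on some computed cases of the class; for further cases it may hold less often.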